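At the reactant end of the path stands an intact tetrazole, `C[c:2]1[n:9][n:3][n:8](C(F)F)[n:1]1`. Its ring is five-membered and holds one carbon atom and four nitrogen atoms. C2 is the ring carbon and bears the methyl group, while N8 bears the difluoromethyl group. Going round the ring from C2, the atoms run N9, N3, N8, N1 and back to C2.

The reaction as drawn is `C[c:2]1[n:9][n:3][n:8](C(F)F)[n:1]1>>C[C:2]#[N+:1][N-:8]C(F)F.[N:9]#[N:3]`. As drawn, from left to right, this step is a loss of dinitrogen from a 2,5-disubstituted tetrazole to a nitrile imine.

Reading the two sides against each other gives the bookkeeping of the bonds. On the right the ring is gone: C2-N9 and N8-N3 break, and these are the only two bonds that do. N9 and N3, neighbours in the ring, leave as dinitrogen, drawn with a triple bond between them. The open chain keeps C2, N1 and N8 in their original sequence. As drawn, C2 and N1 are joined by a triple bond, N1 carries a formal positive charge and N8 a formal negative charge. The methyl group stays on C2 and the difluoromethyl group on N8.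

The drawing leaves several matters open, and a discussion of this case has to keep them apart. Where along the path does the transition state lie? How high is the barrier? Do C2-N9 and N8-N3 change together or one after the other? How many stages does the path have?

Unless something else is named, an energy here is an electronic energy at B3LYP-D3(BJ)/def2-SVP in the gas phase, and a barrier is counted from the minimum at the reactant end of the path. The bond orders are of Wiberg's kind, in the IAO basis.

The atoms to look at on the climb are the two pairs of the breaking ring bonds, C2 with N9 and N8 with N3. On the climb, at 25% of the stretch of the path in which the bonds change the electronic energy at B3LYP-D3(BJ)/def2-SVP in the gas phase is 24.5 kcal/mol above the minimum at the reactant end of the path, with C2-N9 at 1.41 Å (bond order 1.11), N8-N3 at 1.78 Å (0.76).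

The next place to look at is the top of the energy profile. Where on the path does it stand? The transition state lies at 58% of the stretch of the path in which the bonds change, and judged by how far the bond changes have come, the transition state is late. For this transition state the calculation gives a barrier in electronic energy above the minimum at the reactant end of the path at B3LYP-D3(BJ)/def2-SVP in the gas phase that comes to 35.9 kcal/mol. Beside it stands a barrier in electronic energy above the minimum at the reactant end of the path at ωB97M-V/def2-TZVP//B3LYP-D3(BJ)/def2-SVP in the gas phase that comes to 41.4 kcal/mol.

The question of sequence comes next. Where on the path does each of the two ring bonds reach the midpoint of its own change? C2-N9 is half changed at 54% of the stretch of the path in which the bonds change, and N8-N3 is half changed at 35% of that stretch.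

And the number of stages? The path runs in one stage.

Beyond the transition state, what remains to look at is how much of each ring bond is left between the separating fragments. At 99% of the stretch of the path in which the bonds change the electronic energy at B3LYP-D3(BJ)/def2-SVP in the gas phase is 21.8 kcal/mol above the minimum at the reactant end of the path, with C2-N9 at 2.43 Å (bond order 0.07), N8-N3 at 2.46 Å (0.08). At 99% of that stretch the path is not yet at its end: the energy there lies 9.0 kcal/mol above the minimum at the product end of the path. The calculation arrives at a reaction energy of 12.8 kcal/mol in electronic energy between the minima at the two ends of the path at B3LYP-D3(BJ)/def2-SVP in the gas phase.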